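The reaction `c1ccc([C:7](=[O:4])[N-:6][N+:5]#[C:1]c2ccoc2)cc1>>c1ccc(-[c:7]2[o:4][c:1](-c3ccoc3)[n:5][n:6]2)cc1` calls for one new bond, C1-O4, and no connection between atoms is broken. As drawn, from left to right, this step is a ring closure of an N-acyl nitrile imine to a 1,3,4-oxadiazole. The reactant, `[O:4]=[C:7]([N-:6][N+:5]#[C:1]c1ccoc1)c1ccccc1`, is a single molecule in which the atoms O4, C7, N6, N5 and C1 form an open chain. O4 is double-bonded to C7, C7 is single-bonded to N6, N6 is single-bonded to N5, and N5 is triple-bonded to C1. N5 bears a formal positive charge and N6 a formal negative charge, and the molecule as a whole is neutral. C7 also carries a phenyl group, while C1 carries a furyl group, joined through the ring carbon that is once removed from the ring oxygen. The new bond joins the two ends of the chain, O4 and C1. The product, `c1ccc(-[c:7]2[n:6][n:5][c:1](-c3ccoc3)[o:4]2)cc1`, is also a single neutral molecule, and it has no formal charges. Its new ring is five-membered and consists of two carbons, two nitrogens and one oxygen. In that ring, O4 is bonded to both C7 and C1. In a Kekulé drawing of the product, C7-O4 drops to a single bond and N6-C7 rises to a double bond. C1-N5, a triple bond in the reactant, is a double bond in the same drawing. A reaction energy is the difference between the reactant and the product, each at its lowest located minimum; the comparison is of electronic energies in the gas phase; only the level of the energy changes: the geometries are those of B3LYP-D3(BJ)/def2-SVP. From B3LYP-D3(BJ)/def2-SVP to B3LYP-D3(BJ)/def2-TZVP this step's reaction energy goes from -32.5 kcal/mol to -32.1 kcal/mol, a shift of +0.4 kcal/mol. Within the class, over 134 counted steps, the shift has a median of +0.9 kcal/mol, eight of ten from +0.1 kcal/mol to +1.4 kcal/mol; this step, one of those counted, lies inside that span. For a further step in this class, its reaction energy at B3LYP-D3(BJ)/def2-SVP plus 0.9 kcal/mol stands for the one at B3LYP-D3(BJ)/def2-TZVP, usually to within 0.8 kcal/mol, that span's farthest reach from its median; the margin tells how well the one level can stand in for the other in this class, not how accurate either is. On this step: -32.5 kcal/mol plus 0.9 kcal/mol gives -31.6 kcal/mol; the value computed at B3LYP-D3(BJ)/def2-TZVP is -32.1 kcal/mol; the difference, 0.5 kcal/mol, is inside the margin.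

How often such an estimate holds was counted on some computed cases of the class; for further cases it may hold less often.

This step's reaction energy is better taken from ωB97M-V/def2-TZVP, which on the same geometries gives -41.5 kcal/mol.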